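The bonds to be made and broken are read from the labels of `[CH:8]#[N+:7][O-:9].FC(F)(F)[CH:3]=[O:5]>>FC(F)(F)[C@@H:3]1[O:9][N:7]=[CH:8][O:5]1`. As drawn, from left to right, this step is a 1,3-dipolar cycloaddition of a nitrile oxide to a carbonyl group. C8-O5 and O9-C3 are the two new bonds, and no pair of atoms bonded on the left is parted on the right. C8-N7 drops from a triple to a double bond, and O5-C3 drops to a single bond. On the left stands a nitrile oxide: C8 carries one hydrogen and is triply bonded to N7, which has a formal positive charge, and N7 is bonded to O9, which has a formal negative charge. Beside it stands trifluoroacetaldehyde, in which C3 carries one hydrogen and the trifluoromethyl group and is doubly bonded to O5. On the right stands one neutral molecule, with a five-membered ring of C3, O9, N7, C8 and O5. C3 is drawn as a stereocentre. The geometries come from B3LYP-D3(BJ)/def2-SVP and stay the same at both levels; reaction energies are differences between the separate, relaxed molecules of the two sides; all energies are electronic energies in the gas phase. At B3LYP/def2-SVP this step's reaction energy is -33.3 kcal/mol; at B3LYP-D3(BJ)/def2-SVP it is -36.8 kcal/mol; that is a shift of -3.5 kcal/mol. Over 73 counted steps of this class, the shift has its median at -5.1 kcal/mol; -5.7 kcal/mol to -4.2 kcal/mol holds eight of ten; among those counted, this step lies over that span. For a further step in this class, the estimate of the reaction energy at B3LYP-D3(BJ)/def2-SVP is the value at B3LYP/def2-SVP less 5.1 kcal/mol, allowing 0.9 kcal/mol, as far as that span reaches from the median; it is the shift's spread that the margin measures: how near either level comes to the true value is another matter. This step by the rule: -33.3 kcal/mol less 5.1 kcal/mol comes to -38.4 kcal/mol, against -36.8 kcal/mol at B3LYP-D3(BJ)/def2-SVP; the difference, 1.6 kcal/mol, is outside the margin.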